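How high is the barrier to turning this amide? I turn to the drawing.

`C1c2c(cccc2)[C@H:2](CC1)[N:5]([C@@H:3]1c2c(cccc2)C(=O)C1)[C:6]([CH3:1])=[O:4]`

The link to watch is C6-N5. The motion is a rotation about the carbon-nitrogen bond of a tertiary amide. C6 carries the methyl C1 and the oxygen O4. N5 carries C2 of the tetralin ring and C3 of the indanone ring. Structures and energies are those of a neural network potential named OrbMol v2. I note where each ring sits. In the starting form C2 stands on the side of O4, and in the final form C3 does.

The forecaster began with the cost of breaking the overlap between the nitrogen lone pair and the carbonyl, and took a small, unhindered tertiary amide as the yardstick. Two things seemed to pull the value down from there: the two branched carbons on N5 crowded the methyl C1 and O4 in the planar form, and twisting relieved part of that strain, which raised the starting form more than the top of the barrier. With C3 beside the methyl, the crowding against that group already looked significant in the starting form. The aryl ring and ketone near C3 seemed to draw a little electron density from nitrogen, which weakened its donation into the carbonyl and took a little more off the barrier. Against that, the forecaster reasoned that nitrogen would pyramidalise at the top of the barrier and that the two ring groups would have to slide past the methyl, giving back some of the relief. The gas phase offered nothing to stabilise the polar planar form, which also kept the barrier modest. At the top of the barrier the forecaster saw the bond losing its partial double-bond character and reaching a near-single value, with the crowding around nitrogen stretching it a little further.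

Now I read the calculation. The measure is gas-phase electronic energy, from the starting minimum, unless noted. The path passes through a saddle point 14.3 kcal/mol above the start in electronic energy. The path was followed from a single initial conformer. The guess of 15.0 kcal/mol for the barrier in electronic energy came out 0.7 kcal/mol too high. Thermal terms give 14.0 kcal/mol as the free energy of activation at 298 K (low modes treated after Grimme).

I turn to the two ends of the path. The end minus the start comes to 0.8 kcal/mol in electronic energy, and the two count as level. In free energy at 298 K, the end minus the start is 1.5 kcal/mol.

I follow the torsions next. In the starting form the torsion angle O4-C6-N5-C2 is about -5°, at the top of the barrier 71°, in the final form about 165°. The torsion O4-C6-N5-C3 goes from about -175° through -70° at the top of the barrier to about 0°. At the top of the barrier both groups on N5 lean toward O4, one on each face of the carbonyl plane.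

Then I check the axis itself. At the top of the barrier C6-N5 reads 1.44 Å; it is 1.37 Å in the starting form and 1.38 Å in the final form. On the axis at the saddle point the forecaster gave 1.45 Å, which is 0.01 Å too long.

I look at the nitrogen. The total of the bond angles around N5 moves from 359° through about 345° at the top of the barrier to 358°.

The two other bonds at C6 come last. C6-O4 goes from 1.22 Å in the starting form to 1.21 Å at the top of the barrier and to 1.22 Å in the final form. C6-C1 is 1.51 Å in the starting form, 1.50 Å at the top of the barrier and 1.51 Å in the final form. Only one of the two paths over the top was computed. I keep the origin of these numbers in view. The potential approximates ωB97M-V/def2-TZVPD.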